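I start with what is drawn. The reactant is `C[C:2](=O)[C@@H:3](O)[N:4]=[C:6]=O`. C3 is the centre of it. C3 carries a hydroxyl group, a hydrogen, the acetyl carbon C2 and the nitrogen N4. C2 bears a methyl group and a carbonyl oxygen. N4 is doubly bonded to C6, and C6 is doubly bonded to a terminal oxygen.

Now the product, `C[C:2](=O)[N:4]1[C:6](=O)[C@@H:3]1O`. Here N4, C6 and C3 make a ring of three atoms as drawn. C6 keeps its carbonyl oxygen. C3 keeps its hydroxyl group. The acetyl group now sits on N4.

I list what has to change. C3-C2 breaks. C2-N4 forms. That moves the acetyl group from carbon to the neighbouring nitrogen. C3-C6 forms, and this closes the small ring. N4-C6 drops to a single bond. I commit to that list and move on.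

At the saddle point the reacting atoms C2, C3, N4 and C6 form a ring of four atoms. The saddle point and the minima on both sides of it were optimised at B3LYP-D3(BJ)/def2-SVP. Every other level is a single point on those geometries.

My questions are these. How high is the barrier at the geometry's own level? What do the other two levels say for the same saddle point? By how much does each of them differ from the geometry's own level?

I need a convention before any energy: barriers are counted from the minimum at the reactant end of the path; unless something else is named they are given in electronic energy, in the gas phase, at B3LYP-D3(BJ)/def2-SVP.

Barriers come next, all three levels side by side. In the calculation, the barrier in electronic energy above the minimum at the reactant end of the path in the gas phase, always with the saddle point and the minima on both sides as optimised at B3LYP-D3(BJ)/def2-SVP, comes to 86.8 kcal/mol at B3LYP-D3(BJ)/def2-SVP, 86.7 kcal/mol at B3LYP/def2-SVP and 85.5 kcal/mol at ωB97M-V/def2-TZVP.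

The reaction energies get their own turn. At the geometry's own level the step has a 30.2 kcal/mol reaction energy in electronic energy between the minima at the two ends of the path at B3LYP-D3(BJ)/def2-SVP in the gas phase. The second level in my order yields a 29.7 kcal/mol reaction energy in electronic energy between the minima at the two ends of the path at B3LYP/def2-SVP//B3LYP-D3(BJ)/def2-SVP in the gas phase. The third level assigns it a 31.3 kcal/mol reaction energy in electronic energy between the minima at the two ends of the path at ωB97M-V/def2-TZVP//B3LYP-D3(BJ)/def2-SVP in the gas phase.

Now the shifts of the barrier, in the same order of levels. Set against B3LYP-D3(BJ)/def2-SVP, B3LYP/def2-SVP//B3LYP-D3(BJ)/def2-SVP moves the barrier, counted from the minimum at the reactant end of the path, by 0.1 kcal/mol, which counts as about the same, both in electronic energy in the gas phase. Set against B3LYP-D3(BJ)/def2-SVP, ωB97M-V/def2-TZVP//B3LYP-D3(BJ)/def2-SVP lowers the barrier, counted from the minimum at the reactant end of the path, by 1.3 kcal/mol, both in electronic energy in the gas phase.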